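Reactant, read off the drawing: `C[C:3]1=[CH:10][C@H:6]2[CH:5]=[C:11](c3ccccc3)[C@@H:1]1[C:9](=O)[O:2]2`. C1 and C6 each carry one hydrogen. C1 holds the carbonyl carbon C9, C6 holds the ring oxygen O2, and C9 is bonded to O2, so the ester group links C1 to C6. Next to C1 stand C11, with the phenyl group, and C3, with the methyl group. Next to C6 stand C5 and C10, each with one hydrogen. The double bonds are C5-C11 and C3-C10.

The step as drawn: `C[C:3]1=[CH:10][C@H:6]2[CH:5]=[C:11](c3ccccc3)[C@@H:1]1[C:9](=O)[O:2]2>>O=[C:9]=[O:2].C[c:3]1[cH:1][c:11](-c2ccccc2)[cH:5][cH:6][cH:10]1`.

The step drawn here, read from left to right, is a retro-Diels-Alder loss of carbon dioxide from the bicyclic adduct of a 2-pyrone and an alkyne.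

Two bonds break, C1-C9 and C6-O2. C9 and O2 leave with the carbonyl oxygen as carbon dioxide. The six carbons C1, C3, C10, C6, C5 and C11 stay behind as the benzene ring that carries the methyl and phenyl groups.

From the structures alone, the forecaster expected a single transition state with no intermediate. It reasoned that the two bonds would not need to break in step. The forecaster judged C6-O2 to be the weaker bond, so it should stretch more than C1-C9 at the transition state. The forecaster reasoned that the leaving oxygen could take up electron density. The forecaster expected a strongly exothermic step, so it concluded that the transition state should be early. The forecaster guessed the barrier height from how readily such bridged compounds would give up carbon dioxide.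

Now to the calculation: the level is B3LYP-D3(BJ)/def2-SVP in the gas phase and the energies are given in electronic energy, unless something else is named; a barrier is counted from the minimum at the reactant end of the path. By bond order is meant the Wiberg bond order in the IAO basis.

The two bonds to watch are C1-C9 and C6-O2: at 1% of the stretch of the path in which the bonds change the electronic energy at B3LYP-D3(BJ)/def2-SVP in the gas phase is 4.1 kcal/mol above the minimum at the reactant end of the path, with C1-C9 at 1.55 Å (bond order 0.89), C6-O2 at 1.58 Å (0.81).

How many stages does the path have? The blind forecast that the path would run in one stage holds: the path runs in one stage.

Where does the transition state lie? The transition state lies at 34% of the stretch of the path in which the bonds change. The blind forecast that the transition state would be early holds: judged by how far the bond changes have come at the transition state, 37% on average (under 40% early, over 60% late), the transition state is early; the per cent of the stretch says where it lies on the way, which is another measure.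

How high does the path reach? The calculation gives a barrier of 17.5 kcal/mol in electronic energy above the minimum at the reactant end of the path at ωB97M-V/def2-TZVP//B3LYP-D3(BJ)/def2-SVP in the gas phase. Beside it stands a barrier of 12.8 kcal/mol in electronic energy above the minimum at the reactant end of the path at B3LYP-D3(BJ)/def2-SVP in the gas phase. The blind forecast of 27.0 kcal/mol for the barrier in electronic energy above the minimum at the reactant end of the path at B3LYP-D3(BJ)/def2-SVP in the gas phase lies 14.2 kcal/mol over the calculated value.

Do the two bonds change together or one after the other? C6-O2 reaches half of its change at 34% of the stretch of the path in which the bonds change, and C1-C9 reaches half of its change at 54% of that stretch. At the transition state, C6-O2 is further along than C1-C9. As to the sequence, the blind forecast that C6-O2 would change before C1-C9 along the path holds: along the path C6-O2 changes before C1-C9.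

Next stop on the path, with C1-C9 and C6-O2 again in view: at 98% of the stretch of the path in which the bonds change the electronic energy at B3LYP-D3(BJ)/def2-SVP in the gas phase is 24.9 kcal/mol below the minimum at the reactant end of the path, with C1-C9 at 2.36 Å (bond order 0.09), C6-O2 at 2.43 Å (0.02).

The point at 98% of that stretch is not the path's end: its energy stands 24.9 kcal/mol above the minimum at the product end of the path. The step has a -49.8 kcal/mol reaction energy in electronic energy between the minima at the two ends of the path at B3LYP-D3(BJ)/def2-SVP in the gas phase.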